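Start with what is drawn. The methyl member is `C[C:3]#[N+:2][CH2-:1].C[C:4](C)=[CH:9]C1CC1>>C[C:3]1=[N:2][CH2:1][C@@H:9](C2CC2)[C:4]1(C)C`, and the hydrogen member is `[CH:3]#[N+:2][CH2-:1].C[C:4](C)=[CH:9]C1CC1>>C[C:4]1(C)[CH:3]=[N:2][CH2:1][C@@H:9]1C1CC1`. The alkene `C[C:4](C)=[CH:9]C1CC1` is the same in both: C4 carries two methyl groups, and C9 carries a hydrogen and a cyclopropyl ring. The other partner is a three-atom chain, with a methylene end at C1 bearing a formal minus charge, N2 bearing a formal plus charge in the middle, and C3 at the far end. Two bonds form, C3-C4 and C1-C9, and C4-C9 drops to a single bond. The product `CC1=NC[C@@H](C2CC2)C1(C)C` has a five-membered ring holding one nitrogen, double-bonded to the carbon that bears the varied group.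

One thing changes between the two reactions: the group on C3 is a methyl group in one member and a hydrogen in the other. That group sits directly on a reacting atom, the carbon that gets the new bond to C4, and C4 is the alkene carbon with the two methyl groups.

The forecaster reasoned that a methyl group on C3 would be pushed into the tightest spot of the transition state, up against a carbon already bearing two methyl groups. A hydrogen on C3 should leave that spot open. The forecaster thought that a weakly donating methyl group would slightly settle the three-atom partner in its ground state, and that this would make it less reactive. The forecaster concluded that the hydrogen member would have the lower barrier, and it guessed a figure for the gap.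

Energies are given in electronic energy at ωB97M-V/def2-TZVP//B3LYP-D3(BJ)/def2-SVP in the gas phase and a barrier is counted from the separated molecules, unless something else is named. The blind forecast that the hydrogen member would have the lower barrier does not hold: the barrier in electronic energy above the separated molecules at ωB97M-V/def2-TZVP//B3LYP-D3(BJ)/def2-SVP in the gas phase for the methyl member, 10.1 kcal/mol, is lower than that for the hydrogen member, 11.4 kcal/mol. On the size of the gap, the blind forecast of 2.5 kcal/mol for the gap by which the hydrogen member would lie below the other, both barriers taken in electronic energy above the separated molecules at ωB97M-V/def2-TZVP//B3LYP-D3(BJ)/def2-SVP in the gas phase, came out 3.8 kcal/mol too large. From one member to the other, the barrier in electronic energy above the separated molecules at ωB97M-V/def2-TZVP//B3LYP-D3(BJ)/def2-SVP in the gas phase of the methyl member lies 1.3 kcal/mol below that of the hydrogen member.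

Now the transition states. Bond orders are Wiberg bond orders in the IAO basis, at B3LYP-D3(BJ)/def2-SVP. The methyl group stands on C3. Then C3-C4 is the bond to look at, with C1-C9 as its partner in closing the ring. C3-C4 and C1-C9 are about equally far along at the transition state of the methyl member. The same two bonds are the ones to check in the hydrogen member, where C3 holds its hydrogen. At the transition state of the hydrogen member, C1-C9 and C3-C4 are about equally far along. Compared member by member, the two members are about the same in the mean share of their change in bond order that the two forming bonds have made, the share of its change in bond order that C3-C4 has made, the share of its change in bond order that C1-C9 has made and the synchronicity, all at the transition state. The transition state is early in both members.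

The step ends in the two ring products drawn at the start, and the reaction energy in electronic energy between the separate, relaxed molecules of the two sides at ωB97M-V/def2-TZVP//B3LYP-D3(BJ)/def2-SVP in the gas phase for the hydrogen member, -74.4 kcal/mol, is higher than that for the methyl member, -76.5 kcal/mol. A second pair of barriers stands beside these: the barrier in electronic energy above the separated molecules at B3LYP-D3(BJ)/def2-SVP in the gas phase for the methyl member, 7.3 kcal/mol, is lower than that for the hydrogen member, 8.9 kcal/mol.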